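Student: From this one open chain, which bonds can change in two different ways, and how high does each barrier come out?

Begin with the reactant as drawn, `[H]/[N:3]=[CH:7]\[C:9](C)=[C:6](\N)O`. It is a chain of four reacting atoms. N3 is an imine nitrogen carrying one hydrogen, doubly bonded to C7. C7 bears one hydrogen and is singly bonded to C9. C9 carries a methyl group and is doubly bonded to C6. C6 bears an amino group and a hydroxyl group.

In channel 1, `[H]/[N:3]=[CH:7]\[C:9](C)=[C:6](\N)O>>C[C:9]1=[CH:7][NH:3][C:6]1(N)O`, the C6-N3 bond forms, so the two tips of the chain close a ring of four atoms. In the drawn structures C6-C9 drops to a single bond, C9-C7 rises to a double bond, and C7-N3 drops to a single bond. In channel 2, `[H]/N=[CH:7]\[C:9](C)=[C:6](\N)O>>C[C:9](=[C:7]=N)[CH:6](N)O`, the hydrogen on C7 is called H7. The C7-H7 bond breaks and the C6-H7 bond forms. C6-C9 drops to a single bond and C9-C7 rises to a double bond, so in the product C7 holds two double bonds, one to nitrogen and one to C9. In both channels the reacting atoms form a ring of four atoms at the transition state.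

A forecaster who saw only the structures weighed the two. The forecaster reasoned that the amino and hydroxyl groups should make C6 rich in electrons (a mistake, as these donors enrich the far carbon, C9) and should assist the closing motion. It reasoned that the ring closure would cost what pericyclic closures of a conjugated chain ordinarily cost. For the hydrogen shift the forecaster pictured a tight arrangement that would be orbitally disfavoured. The forecaster thought that the groups on C6 would give no help to an arriving hydrogen of hydridic character. The forecaster expected that channel 1 would have the lower barrier, and it expected a wide gap between the two.

Now the saddle points. On what the numbers mean: the bond orders are of Wiberg's kind, in the IAO basis and the charges are IAO charges, at B3LYP-D3(BJ)/def2-SVP on the data set's geometries. For channel 1 the calculation gives a C6-N3 distance of 2.24 Å at the transition state of channel 1, with a charge of 0.39 e on C6 and a charge of -0.64 e on N3. On its position: the transition state of channel 1 is early. For channel 2 the calculation gives lengths of 1.54 Å for C6-H7 and 1.43 Å for C7-H7 at the transition state of channel 2, and the migrating hydrogen carries a charge of -0.01 e on H7, beside a charge of 0.35 e on C6. On its position: the transition state of channel 2 is central.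

Next the energies, and a word on convention: what follows is electronic energy at B3LYP-D3/TZVP in the gas phase wherever nothing else is named, with each barrier counted from the reactant as the data set optimised it on its own. The energies are the RGD1 data set's own, at B3LYP-D3/TZVP; the set assigned each saddle point to its reaction with a trained classifier and reports no path followed from any of them at a DFT level; bond orders and charges are ours, at B3LYP-D3(BJ)/def2-SVP on the data set's geometries.

On which barrier lies where: the blind forecast that channel 1 would have the lower barrier holds: the barrier in electronic energy at B3LYP-D3/TZVP in the gas phase (above the reactant as the data set optimised it on its own) on channel 1, 45.4 kcal/mol, is lower than that on channel 2, 65.6 kcal/mol. By the calculation, the barrier in electronic energy at B3LYP-D3/TZVP in the gas phase (above the reactant as the data set optimised it on its own) of channel 2 lies 20.2 kcal/mol above that of channel 1. On the size of that gap: the blind forecast of 30.0 kcal/mol for the gap by which channel 1 would lie below the other, both barriers taken in electronic energy at B3LYP-D3/TZVP in the gas phase (above the reactant as the data set optimised it on its own), came out 9.8 kcal/mol too large. The two product sides can be set side by side as well: the reaction energy in electronic energy at B3LYP-D3/TZVP in the gas phase (between the molecules of the two sides, each as the data set optimised it on its own) on channel 1, 26.4 kcal/mol, is higher than that on channel 2, 14.2 kcal/mol. The verdict of the calculation is that channel 1 is favoured over channel 2, of the channels that the data set holds from this reactant.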